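What can be read off the drawing? The step as drawn is `Brc1ccc([N+:2]([BH3-:8])=[CH2:4])cc1>>Brc1ccc([N:2]([BH2:8])[CH3:4])cc1`. On the left, N2 carries three groups: a benzene ring with bromine para to it, the boron B8, and the methylene carbon C4, joined to N2 by a double bond. B8 holds three hydrogens, one of them named H8. N2 bears a formal positive charge and B8 a formal negative one; on the right, both are neutral as drawn.

As drawn, from left to right, this step is a hydride shift from boron to carbon in the Lewis adduct of a borane and an imine. The step starts from the Lewis adduct of the borane and the imine, and the B-N bond stays; the saddle point and the path are computed here for that adduct alone, in the gas phase.

One bond forms, H8-C4, and one breaks, B8-H8, while C4-N2 drops to a single bond. H8 has to pass from B8 to C4, two atoms that are both bonded to N2. How close has H8 come to C4 at the saddle point, and how much has its tie to B8 stretched? The optimised structure has lengths of 1.99 Å for H8-C4 and 1.26 Å for B8-H8 at the transition state. For scale, the ends of the path offer B8-H8 at 1.22 Å at the reactant end of the path and H8-C4 at 1.10 Å at the product end of the path.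

Distances are one measure; what of the bonding itself? In what follows, the charges are IAO charges and the bond orders are of Wiberg's kind, in the IAO basis, at B3LYP-D3(BJ)/def2-SVP. The saddle point has H8-C4 with a bond order of 0.10 at the transition state and B8-H8 with a bond order of 0.81. H8-C4 has made 10% of its change in bond order, and B8-H8 has made 18% of its change in bond order. Where does that place the saddle point between reactant and product? The two forming and breaking bonds have made 14% of their change in bond order on average, and the transition state is early.

What about the bonds at nitrogen? The calculation finds C4-N2 with a bond order of 1.50 at the transition state and B8-N2 with a bond order of 0.68.

Which motion carries the structure across the saddle? There is a single imaginary frequency of 443i cm-1, and H8-C4 makes up 98% of the stretching of the two forming and breaking bonds in the imaginary mode.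

What charge does H8 carry in transit? Its reactant value stands as a charge of -0.04 e on H8 at the reactant end of the path, and the saddle point has a charge of 0.01 e on H8 at the transition state. And the atom it departs from? Boron shows a charge of -0.35 e on B8 at the reactant end of the path and then a charge of -0.27 e on B8 at the transition state.

Only now comes the question of energy: how high is the climb? Unless something else is named, barriers are counted from the minimum at the reactant end of the path and given in free energy (low modes after Grimme, 1 M), in the gas phase, at ωB97M-V/def2-TZVP//B3LYP-D3(BJ)/def2-SVP. For this step the calculation gives a barrier of 25.1 kcal/mol above the minimum at the reactant end of the path, in free energy (low modes after Grimme, 1 M) at ωB97M-V/def2-TZVP//B3LYP-D3(BJ)/def2-SVP in the gas phase. Where does the step end? Next comes a reaction energy that comes to -30.4 kcal/mol between the minima at the two ends of the path, in free energy (low modes after Grimme, 1 M) at ωB97M-V/def2-TZVP//B3LYP-D3(BJ)/def2-SVP in the gas phase.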